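`CC(C)(C)O[C:4]1=[CH:2][C:3](=O)[C@@H:6]1C#N`

Which bonds have to be made and which broken among C2, C3, C4 and C6 in `CC(C)(C)O[C:4]1=[CH:2][C:3](=O)[C@@H:6]1C#N>>CC(C)(C)O/[C:4]([CH:2]=[C:3]=O)=[CH:6]/C#N`?

The step drawn here, read from left to right, is an electrocyclic ring opening of a cyclobutenone to a vinylketene.

What is the starting molecule? It is `CC(C)(C)O[C:4]1=[CH:2][C:3](=O)[C@@H:6]1C#N`, a four-membered carbocycle built from the four labelled carbons. C4 is bonded to C2, C2 to C3, C3 to C6, and C6 closes the ring to C4. C2-C4 is the double bond of the ring as drawn. C3 is the ketone carbon, with a double bond to its oxygen outside the ring.

What sits at the reacting atoms? C4 bears a tert-butoxy group, attached through its oxygen. C2 bears one hydrogen. C6 bears one hydrogen and the cyano group, and it is the one stereocentre of the reactant. C3 bears the ketone oxygen and nothing further.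

Which bonds change, and how? One bond breaks: C3-C6. No pair of atoms acquires a bond that it lacked in the reactant, so the list of bonds made is empty as drawn. Three bonds change their order. C2-C3 rises to a double bond, C4-C6 rises to a double bond, and C2-C4 drops to a single bond.

What is new in the product? `CC(C)(C)O/[C:4]([CH:2]=[C:3]=O)=[CH:6]/C#N` is an open chain with the four labelled carbons in the sequence C3, C2, C4, C6. C3 now has double bonds to both C2 and its oxygen, which makes up the ketene unit. C6 is now an alkene carbon, double bonded to C4. The tert-butoxy group on C4 and the cyano group on C6 stand trans across that double bond.

B3LYP-D3(BJ)/def2-SVP, gas phase, for energies, geometries and harmonic frequencies alike; in this class one molecule passes through the saddle point, and both barriers count from the minimum at the reactant end of the path.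

The energy that vibrations keep at absolute zero, the zero-point energy, differs between starting point and saddle point: that difference is added.

The barrier goes from 19.7 kcal/mol in electronic energy to 18.2 kcal/mol with zero-point energy: by -1.5 kcal/mol.

96 reactions counted for the class: a median correction of -1.6 kcal/mol, four in five between -1.8 kcal/mol and -1.4 kcal/mol.

Taking 1.6 kcal/mol off the electronic barrier of each of these reactions gave the one with zero-point energy to within 0.2 kcal/mol in at least four cases in five: the margin to keep.

Here: 18.1 kcal/mol with the median correction, 18.2 kcal/mol by the calculation: 0.1 kcal/mol apart, inside the margin.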